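`Fc1cccc2c1OC[C@@H](c1ccccc1)[C:6]2=[O:7].[MnH:4]<-1<-2(<-[C-]#[O+])(<-[P:8](C(C)C)(C(C)C)CC[NH:1]1CC[P:2]2(C(C)C)C(C)C)<-[C-]#[O+]`

Hydride H4 sits on Mn4, and the pincer nitrogen N1 carries H1, while the partner is a ketone with its carbonyl at C6 and O7, and the step joins this manganese hydride and this aryl ketone: `Fc1cccc2c1OC[C@@H](c1ccccc1)[C:6]2=[O:7].[MnH:4]<-1<-2(<-[C-]#[O+])(<-[P:8](C(C)C)(C(C)C)CC[NH:1]1CC[P:2]2(C(C)C)C(C)C)<-[C-]#[O+]>>[Mn+:4]<-1<-2(<-[P:2](C(C)C)(CC[NH:1]1CC[P:8]2(C(C)C)C(C)C)C(C)C)(<-[C-]#[O+])<-[C-]#[O+].Fc1cccc2c1OC[C@@H](c1ccccc1)[C@H:6]2[O-:7]`. The step is the shift of a hydride from a pincer complex of manganese to a carbonyl group, as far as the ion pair. Look at the ketone as well: its benzene ring bears a fluorine, its second ring holds an oxygen, and a phenyl group sits on the carbon bonded to C6. The neural network potential OrbMol v2 yielded both geometries and energies. At the start Mn4 carries two carbon monoxide ligands and an amine pincer with two diisopropylphosphino arms. The two drawn molecules make up one complex at the start. As the drawing has it, C6-H4 forms, and Mn4-H4 breaks. All three points were calculated with paired spins, as a singlet.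

The forecaster had the structures, the type of step, the method and a remark on the start, but no number. The forecaster judged H4 fairly hydridic, as the phosphine arms and the neutral amine pushed electrons onto the metal and only the carbon monoxide ligands drew them back. It reasoned that H1 would reach O7 as the carbonyl came in, and it took this contact as the key support for the growing alkoxide charge, held against the cationic metal fragment. It rated the ketone only moderately electrophilic, with C6 conjugated to the aryl ring and the ring oxygen donating into that ring, though it allowed that the fluorine offset this slightly. It also expected the phenyl-bearing carbon and the isopropyl groups to hinder the approach, and on these grounds it looked for a modest barrier, not a negligible one. It reasoned that separating charge in the gas phase was costly and left the metal with an open site, yet it judged that Coulomb attraction, the contact between H1 and O7 and the new carbon-hydrogen bond would repay part of that cost, leaving the step uphill. From that uphill step it concluded that the saddle point would come somewhat late, with Mn4-H4 well stretched and C6-H4 still short of a finished bond.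

OrbMol v2 aims to copy ωB97M-V/def2-TZVPD, and a small network trained at this level on like steps corrected the electronic energies. Zero-point energy is missing from the electronic energies, and a hydrogen moves in this step. Barriers are counted from the starting minimum, as gas-phase electronic energy. The calculation gives a climb of 9.6 kcal/mol to the saddle point. The barrier counts from one arrangement and conformer of the partners, and a lower one is not ruled out. The second minimum sits 6.4 kcal/mol above the first. The forecast of 13.0 kcal/mol for the barrier proved 3.4 kcal/mol too high. The guess of 8.0 kcal/mol for end minus start proved 1.6 kcal/mol too high.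

How far has the hydride travelled at the top? C6-H4 is 1.61 Å at the top, and at the top Mn4-H4 stands at 1.72 Å. The angle Mn4-H4-C6 is 146° at the top. The guess for C6-H4 at the saddle point, 1.55 Å, lay 0.06 Å too short, and the guess for Mn4-H4 in the transition state, 1.78 Å, was 0.06 Å too long. What holds the carbonyl at that moment? At the top O7···H1 stands at 2.06 Å, and N1-H1 is 1.02 Å at the top. At the top O7-C6 reads 1.25 Å. And how does the pincer sit on the metal? Mn4-N1 stands at 2.13 Å at the top, and at the top Mn4-P8 stands at 2.27 Å. Mn4-P2 comes to 2.32 Å at the top. Where does the hydride finish? At the end H4 still bridges to Mn4, though the drawing shows no bond. At the end H1 is still on N1 and holds O7, and the two ions lie together as a pair. No bond lengths are given for the start and the end, as too few were checked.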